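Notes to self on this rearrangement, starting from the drawing. The reactant is `CC(=O)N/[CH:1]=[CH:4]\[O:9][CH2:5]/[CH:8]=[CH:2]/C`. C1 carries the acetamido nitrogen and is double-bonded to C4; C4 carries the ether oxygen O9; O9 is tied to the methylene C5; C5 sits next to the C8 and C2 alkene, and C2 bears a methyl group. The product is `CC(=O)N[C@H:1]([C@H:2](C)[CH:8]=[CH2:5])[CH:4]=[O:9]`, an aldehyde with a vinyl group at the other end. Reading one drawing against the other: C1-C2 forms and O9-C5 breaks. C4-O9 rises to a double bond, C5-C8 rises to a double bond, C1-C4 drops to a single bond, and C8-C2 drops to a single bond. At the transition state the reacting atoms form a ring of six, in the chair shape.

What would one say from the structures alone? The forecaster reasoned that six atoms in a cyclic array should shift their bonds in a single pass, and it expected no intermediate. The forecaster argued that the nitrogen lone pair would feed into the C1 and C4 double bond, so that C1 should reach for C2 before O9-C5 had stretched. The forecaster thought the same donation should bring the barrier under that of an unsubstituted parent. On position, the forecaster judged that the energy release would push the transition state toward the reactant side, but it reasoned that the need to bring C1 and C2 close would counter that, so it expected a central one.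

Conventions, once: what follows is electronic energy at B3LYP-D3(BJ)/def2-SVP in the gas phase wherever nothing else is named, with each barrier counted from the minimum at the reactant end of the path. Also, by bond order is meant the Wiberg bond order in the IAO basis.

Now along the path from the reactant end. The thing to look at near the start is the gap between the two carbon termini and the state of the ether bond: 2% into the stretch of the path in which the bonds change, the electronic energy at B3LYP-D3(BJ)/def2-SVP in the gas phase stands at 8.8 kcal/mol above the minimum at the reactant end of the path; C1-C2 is 2.80 Å long (bond order 0.03), O9-C5 is 1.53 Å long (0.84).

Where is the top of the hill? In the calculation the transition state comes at 40% of the stretch of the path in which the bonds change. Its height comes out as a 21.7 kcal/mol barrier in electronic energy above the minimum at the reactant end of the path at B3LYP-D3(BJ)/def2-SVP in the gas phase. The single-point check on the same geometry returns a 28.9 kcal/mol barrier in electronic energy above the minimum at the reactant end of the path at ωB97M-V/def2-TZVP//B3LYP-D3(BJ)/def2-SVP in the gas phase. As for the height: the blind forecast of 26.0 kcal/mol for the barrier in electronic energy above the minimum at the reactant end of the path at B3LYP-D3(BJ)/def2-SVP in the gas phase lies 4.3 kcal/mol over the calculated value.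

Next question for the two sigma bonds is their sequence. Computed midpoints: O9-C5 reaches half of its change at 30% of the stretch of the path in which the bonds change, while C1-C2 reaches half of its change at 63% of that stretch. The blind forecast that C1-C2 would change before O9-C5 along the path does not hold: along the path C1-C2 lags behind O9-C5.

Concerning where the saddle point sits among the bond changes, the forecast that the transition state would be central holds: judged by how far the bond changes have come, the transition state is central.

Is there any stop on the way? The forecast that the path would run in one stage holds: the path runs in one stage.

Finally the product end, where the new carbon-carbon link and the ether oxygen's separation from the methylene are worth checking: 97% into the stretch of the path in which the bonds change, the electronic energy at B3LYP-D3(BJ)/def2-SVP in the gas phase stands at 1.8 kcal/mol below the minimum at the reactant end of the path; C1-C2 is 1.71 Å long (bond order 0.84), O9-C5 is 2.61 Å long (0.02).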